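Student: Which bonds have to be made and which broken in `C/[N+:8]([CH2-:6])=[CH:9]\C#N.COC[CH:3]=[CH2:1]>>COC[C@H:3]1[C@H:9](C#N)[N:8](C)[CH2:6][CH2:1]1`?

Tutor: The bonds to make are C9-C3 and C6-C1, and no atom leaves either molecule. The step drawn here, read from left to right, is a 1,3-dipolar cycloaddition of an azomethine ylide to an alkene. In the azomethine ylide, the nitrogen N8 carries a formal positive charge and a methyl group. N8 is joined by a single bond to C6, a methylene carbon with a formal negative charge, and by a double bond to C9, which bears one hydrogen and the cyano group. In the alkene, C1 is the terminal methylene carbon, and C3 bears one hydrogen and the methoxymethyl group. On the product side, C3-C1 drops to a single bond, and N8 is joined to C9 by a single bond too. The formal charges on N8 and C6 are gone, and N8 has three single bonds, to the methyl group, C6 and C9. The product holds a five-membered ring of N8, C9, C3, C1 and C6. C6 and C1 are methylene carbons of that ring. C9 bears the cyano group and C3 the methoxymethyl group, and both are stereocentres in the product as drawn.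

Each reaction energy is taken between the separate, relaxed molecules of the two sides; the comparison is of electronic energies in the gas phase; the two levels differ in how the energy is computed, not in the structures: the geometries are those of B3LYP-D3(BJ)/def2-SVP. This step's reaction energy reads -60.7 kcal/mol at B3LYP-D3(BJ)/def2-SVP and -67.8 kcal/mol at ωB97M-V/def2-TZVP, a shift of -7.1 kcal/mol. Over 449 counted steps of this class, shifts run from -8.5 kcal/mol to -5.0 kcal/mol in eight cases of ten, with a median of -6.9 kcal/mol; this step, one of those counted, lies inside that span. With a further step of this class in hand, the estimate of the reaction energy at ωB97M-V/def2-TZVP is the value at B3LYP-D3(BJ)/def2-SVP less 6.9 kcal/mol, with a margin of 1.9 kcal/mol, as far as that span reaches from the median; that margin is on the change of level alone. This step by the rule: -60.7 kcal/mol less 6.9 kcal/mol comes to -67.6 kcal/mol; the value computed at ωB97M-V/def2-TZVP is -67.8 kcal/mol; the two values lie 0.2 kcal/mol apart, inside the margin.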